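Which bonds have to be made and broken, and at which labelled atoms, in this reaction: `Clc1ccc([C:2]2=[CH:8][C@H:9]3O[C@@H:5]2[CH:1]=[CH:6]3)cc1>>Clc1ccc([C:2]#[CH:8])cc1.o1[cH:9][cH:6][cH:1][cH:5]1`?

C9-C8 and C5-C2 are the two bonds that break, and no bond forms between atoms that are apart in `Clc1ccc(C2=C[C@@H]3C=C[C@H]2O3)cc1`. As drawn, from left to right, this step is a retro-Diels-Alder loss of an alkyne from a 7-oxanorbornadiene to a furan.

Now read the reactant atom by atom. It is a bicycle with two bridgehead carbons, C9 and C5, each bearing one hydrogen. Three bridges join them. One bridge is the oxygen atom, bonded to both C9 and C5. Another is the pair C8 and C2, joined by a double bond, with C8 bonded to C9 and C2 bonded to C5. The remaining bridge is the pair C6 and C1, also joined by a double bond, with C6 bonded to C9 and C1 bonded to C5. The six carbons C2, C8, C9, C6, C1 and C5 make a six-membered ring, and the oxygen bridge stands in two five-membered rings, one through C8 and C2, one through C6 and C1. C8, C6 and C1 each carry one hydrogen. C2 carries none: its substituent is a phenyl ring with a chlorine atom para to C2, and that chlorophenyl group is the one substituent on the bicycle.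

C9-C8 breaks and C5-C2 breaks. C2-C8 rises to a triple bond. C9-C6 rises to a double bond, C1-C5 rises to a double bond, and C6-C1 drops to a single bond.

Two molecules stand on the right. `[CH:8]#[C:2]c1ccc(Cl)cc1` is the alkyne, with the chlorophenyl group on C2 and a hydrogen on C8. `[cH:1]1[cH:6][cH:9]o[cH:5]1` is the furan: the oxygen, still bonded to C9 and C5, stands in a five-membered ring with C9, C6, C1 and C5, and each of these four carbons bears one hydrogen.

In this class one molecule passes through the saddle point; level, geometries and harmonic frequencies: B3LYP-D3(BJ)/def2-SVP, gas phase; both barriers count from the reactant at its lowest located minimum. Vibrations keep half a quantum each even at absolute zero: the zero-point energy; its change on the way to the saddle point goes into the barrier. In electronic energy 35.3 kcal/mol, with zero-point energy 32.4 kcal/mol: this reaction's correction comes to -2.9 kcal/mol. 196 reactions of the class are counted: their median correction is -2.9 kcal/mol, and four of five run from -3.4 kcal/mol to -2.3 kcal/mol. What to try on a further reaction of the class: take off 2.9 kcal/mol, allow a margin of 0.6 kcal/mol; at least four cases in five stayed inside that. 35.3 kcal/mol less 2.9 kcal/mol leaves 32.4 kcal/mol; computed: 32.4 kcal/mol; the gap, 0.0 kcal/mol, lies inside the margin.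

How often such an estimate holds was counted on some computed cases of the class; for further cases it may hold less often.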